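`C[C:8]1(C)[C:7](=O)[O:6][C@@H:3]1c1ccc(C(F)(F)F)cc1`

The question is what becomes of the bonds C8-C3, O6-C7, C8-C7 and C3-O6 in `C[C:8]1(C)[C:7](=O)[O:6][C@@H:3]1c1ccc(C(F)(F)F)cc1>>C[C:8](C)=[C:7]=O.FC(F)(F)c1ccc([CH:3]=[O:6])cc1`, and how high the barrier of this step is.

As drawn, from left to right, this step is a [2+2] cycloreversion of a beta-lactone to a ketene and a carbonyl compound.

The reactant, `C[C:8]1(C)[C:7](=O)[O:6][C@@H:3]1c1ccc(C(F)(F)F)cc1`, is built around a four-membered ring of three carbons and one oxygen. Its ring atoms are C3, O6, C7 and C8: C3 is bonded to O6, O6 to C7, C7 to C8, and C8 back to C3. C7 is the carbonyl carbon of the lactone; it carries an oxygen outside the ring by a double bond, and O6 is the ring oxygen of the ester link. C8 is a quaternary carbon with two methyl groups and no hydrogen. C3, bonded to both O6 and C8, holds one hydrogen and a benzene ring with a trifluoromethyl group para to the point of attachment, and it is the one stereocentre of the molecule.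

Two ring bonds break, C8-C3 and O6-C7, and they are opposite edges of the ring, sharing no atom. The two remaining edges stay: C8-C7 rises to a double bond and C3-O6 rises to a double bond. The one molecule thus comes apart into two. The ketene `C[C:8](C)=[C:7]=O` has C7 doubly bonded on both sides, to C8 and to its carbonyl oxygen, with the two methyl groups on C8. The aldehyde `[O:6]=[CH:3]c1ccc(C(F)(F)F)cc1` has C3 bearing its hydrogen, its substituted benzene ring and a double bond to O6.

The geometries come from B3LYP-D3(BJ)/def2-SVP; the barriers, electronic energies in the gas phase, count from the reactant at its lowest located minimum. From M06-2X/def2-TZVP to ωB97M-V/def2-TZVP this step's barrier goes from 58.2 kcal/mol to 60.5 kcal/mol: by +2.3 kcal/mol. Over 164 steps of the class, computed alike, that change has a median of +0.7 kcal/mol; its middle eight tenths run from +0.1 kcal/mol to +1.6 kcal/mol: this step lies over the upper end of that span. The barrier at M06-2X/def2-TZVP with the class's median added came within 0.9 kcal/mol of the barrier at ωB97M-V/def2-TZVP in eight of ten or more of these steps: allow for as much on a next step of the class. On this step itself 58.2 kcal/mol with the median added gives 58.9 kcal/mol, 1.6 kcal/mol from the 60.5 kcal/mol at ωB97M-V/def2-TZVP: outside that allowance; without the median added the miss is 2.3 kcal/mol; this step is one of the 164 steps counted.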